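The structures of the step, `O=[N+]([O-])c1ccc([C:2]#[CH:5])cc1.Cl[B:3](Cl)[Cl:9]>>O=[N+]([O-])c1ccc(/[C:2](=[CH:5]/[B:3](Cl)Cl)[Cl:9])cc1`, place a benzene ring on C2 of the triple bond, with a nitro group at the ring position opposite, and one hydrogen on C5; B3 carries three chlorine atoms, Cl9 among them. The step drawn here, read from left to right, is a haloboration of an alkyne, boron and the halogen adding to one side over four centres. Partner A is `[CH:5]#[C:2]c1ccc([N+](=O)[O-])cc1`, which bears C2 and C5, and partner B is `Cl[B:3](Cl)[Cl:9]`, which bears B3 and Cl9. Boron has to reach C5 and Cl9 has to reach C2, so two bonds form, C5-B3 and C2-Cl9, and one breaks, B3-Cl9; the carbon-carbon triple bond is drawn as a double bond in the product. How long are these three bonds at the saddle point? The optimised structure shows 1.64 Å for C5-B3 and 2.43 Å for C2-Cl9 and 1.99 Å for B3-Cl9 at the transition state. The path opens with B3-Cl9 measuring 1.75 Å at the reactant end of the path. It closes with C5-B3 measuring 1.54 Å at the product end of the path and C2-Cl9 measuring 1.74 Å.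

The bond orders are of Wiberg's kind, in the IAO basis and the charges are IAO charges, at B3LYP-D3(BJ)/def2-SVP. Which of the new bonds has come further? At the transition state, C2-Cl9 is less advanced than C5-B3, and at the transition state, C5-B3 is further along than B3-Cl9. In figures, C5-B3 has covered 73% of the way to its product bond order at the transition state, and C2-Cl9 has covered 27% of the way to its product bond order. On the breaking side, B3-Cl9 has covered 40% of the way to its product bond order. Across the whole change, the three forming and breaking bonds have made 47% of their change in bond order on average, and the saddle point is central. The same structure carries a synchronicity of 0.72 at the transition state. The carbon-carbon bond at this point has a bond order of 2.06 for C5-C2 at the transition state.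

What becomes of the charge on the two atoms of the new C2-Cl9 bond? The reactants hold a charge of -0.03 e on C2 at the reactant end of the path, and the saddle point holds a charge of 0.17 e on C2 at the transition state. The migrating chlorine starts with a charge of -0.03 e on Cl9 at the reactant end of the path and arrives at a charge of -0.16 e on Cl9 at the transition state.

How high is the barrier? Unless something else is named, an energy here is an electronic energy at M06-2X/def2-TZVP on geometries from B3LYP-D3(BJ)/def2-SVP in the gas phase and a barrier is counted from the separated molecules. The step has a barrier of 19.1 kcal/mol above the separated molecules, in electronic energy at M06-2X/def2-TZVP//B3LYP-D3(BJ)/def2-SVP in the gas phase. What does it cost to bend each partner into shape? The electronic distortion energy of partner A at B3LYP-D3(BJ)/def2-SVP in the gas phase, 21.1 kcal/mol, is smaller than that of partner B, 33.4 kcal/mol. Against these costs stands an electronic interaction energy of -43.5 kcal/mol between the two distorted partners at the transition state at B3LYP-D3(BJ)/def2-SVP in the gas phase. Where does the step end? It closes with a reaction energy that comes to -15.9 kcal/mol between the separate, relaxed molecules of the two sides, in electronic energy at M06-2X/def2-TZVP//B3LYP-D3(BJ)/def2-SVP in the gas phase.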